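Student: Which bonds change in `C[C:9](C)([S@@+:4](c1ccc(Cl)cc1)[CH2-:2])[CH3:1]>>Clc1ccc([S:4][CH3:2])cc1.C[C:9](C)=[CH2:1]`, and how high is the barrier of this step?

Tutor: Start with the bonds that have to be made and broken: H1-C2 has to form, while H1-C1 and C9-S4 have to break. As drawn, from left to right, this step is an alpha',beta elimination of a free sulfonium ylide over five centres, the ylide carbon taking the beta hydrogen, giving an alkene and a sulfide. The reactant carries two formal charges on neighbouring atoms: S4 has the plus charge, and C2, a methylene carbon bonded to S4, has the minus charge. S4 bears two further groups, a benzene ring with a chlorine para to the sulfur and a tert-butyl group joined through its quaternary carbon C9. C9 bears two methyl groups and C1, a third methyl carbon, and H1 is one of the three hydrogens on C1. The five centres are the chain H1, C1, C9, S4, C2. In the sulfide `[CH3:2][S:4]c1ccc(Cl)cc1`, C2 is a neutral methyl carbon holding the former H1, and S4 is a neutral sulfur. C1-C9 rises to a double bond in the alkene `C=C(C)C`.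

Barriers from the reactant at its lowest located minimum, in electronic energy, in the gas phase, on geometries optimised at B3LYP-D3(BJ)/def2-SVP. This step's barrier is 18.0 kcal/mol at M06-2X/def2-TZVP and 19.1 kcal/mol at ωB97M-V/def2-TZVP: it moves by +1.1 kcal/mol. For that change the class's median is +1.0 kcal/mol over 62 steps computed alike; eight of ten lie between +0.7 kcal/mol and +1.2 kcal/mol; this step lies inside that span. Take the barrier at M06-2X/def2-TZVP of a next step computed alike and add the median of its class; the barrier at ωB97M-V/def2-TZVP should lie within 0.3 kcal/mol of that: among the steps counted the allowance covered eight of ten or more. For this step the sum of 18.0 kcal/mol and the median is 19.0 kcal/mol; the barrier at ωB97M-V/def2-TZVP is 19.1 kcal/mol, 0.1 kcal/mol away, within the allowance; without the median the distance is 1.1 kcal/mol. This step is one of the 62 steps counted.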